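A: Take the bonds in this reaction: `c1[c:2]c(c(N)cc1-c1ccc(OC2CCN(CC2)C)cc1)N(C(=O)c1ccc(c(-c2cccc(OC)c2)c1)OC)C[CH:4]=[CH2:8]>>c1(ccc(C(N2c3[c:2](cc(cc3N)-c3ccc(OC4CCN(CC4)C)cc3)[CH2:8][CH:4]C2)=O)cc1-c1cc(OC)ccc1)OC`. C8-C2 forms, and C8-C4 falls to a single bond.

B: What sits on or next to those atoms?

A: C2 is the radical carbon of the aryl ring, joined to the ring carbon that bears the amide nitrogen. The amino group stands on the other ring carbon beside that nitrogen-bearing one. The nitrogen also carries the allyl group: a methylene, then C4, then the terminal C8.

B: And the product side?

A: C2 is bonded to C8, and the radical is drawn on C4. In kind, the step is a closure of a six-membered ring by an aryl radical on an allyl group.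

B: How close are C8 and C2 at the saddle point, and how far has the double bond stretched there?

A: The computation shows C8-C2 measuring 2.30 Å at the saddle point and a C8-C4 distance of 1.35 Å at the saddle point.

B: What are the reference values for C8-C4 on the two sides?

A: Compare a C8-C4 distance of 1.32 Å at the reactant end with C8-C4 at 1.49 Å at the end of the path.

B: And the new bond in the optimised product?

A: That structure has C8-C2 of length 1.51 Å at the end of the path.

B: How high is the barrier to reach that transition state?

A: Both geometries and energies were obtained with a neural network potential named OrbMol v2. Here the scale is gas-phase free energy (low modes after Grimme, 1 atm and 298 K), from the path's first minimum. The climb comes out as a 7.6 kcal/mol barrier. The path began from one starting conformer.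

B: Where does the step finish in energy?

A: The step carries a -36.7 kcal/mol reaction energy, between the path's two minima. The potential imitates ωB97M-V/def2-TZVPD.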